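`O=[S:2]1(=O)[CH2:1][CH:5]=[CH:4][C@@H:6]1Cc1ccccc1>>O=[S:2]=O.c1ccc(C/[CH:6]=[CH:4]\[CH:5]=[CH2:1])cc1`

`O=[S:2]1(=O)[CH2:1][CH:5]=[CH:4][C@@H:6]1c1cccc(F)c1>>O=[S:2]=O.Fc1cccc(/[CH:6]=[CH:4]\[CH:5]=[CH2:1])c1`

The pair shown is made of two reactions of a single class: from left to right as drawn, a cheletropic loss of sulfur dioxide from a 3-sulfolene to a diene each time.

Common to both reactions is the kind of molecule on the left-hand side: a five-membered ring of one sulfur atom and four carbon atoms, with one carbon-carbon double bond in the ring and two oxygen atoms on the sulfur. In this ring, S2 is bonded to the methylene carbon C1 and to C6, C1 is bonded to C5, C6 is bonded to C4, and the ring double bond joins C5 and C4. The right-hand side of each reaction holds two separate molecules: sulfur dioxide, made up of S2 and its two oxygen atoms, and an open-chain diene with the carbon sequence C1, C5, C4, C6. C1-S2 and C6-S2 break. C1-C5 rises to a double bond, C4-C6 rises to a double bond, and C5-C4 drops to a single bond. The one group that is changed stands on C6 on both sides, an atom that loses its bond to S2 and gains double-bond character to C4. In the benzyl member, a methylene carbon links C6 to a phenyl ring, which puts that ring one atom away from C6. In the 3-fluorophenyl member, the benzene ring is attached directly to C6, and its fluorine atom stands meta to that attachment.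

One definition serves both members: right-hand side less left-hand side, taken between the separate, relaxed molecules of the two sides; structures are not part of the comparison: reactants and products are those optimised at B3LYP-D3(BJ)/def2-SVP for both levels; what is compared throughout is the electronic reaction energy in the gas phase; lower means further towards the negative; at 1.0 kcal/mol or less apart, two reaction energies are too close to call.

Taken at B3LYP/def2-SVP, the reaction energy is 1.0 kcal/mol in the benzyl member's case and -2.4 kcal/mol in the 3-fluorophenyl member's; the 3-fluorophenyl member's reaction energy is the lower of the two, by 3.4 kcal/mol.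

At B3LYP-D3(BJ)/def2-SVP the benzyl member shows a reaction energy of 10.3 kcal/mol, the 3-fluorophenyl member one of 6.3 kcal/mol; the difference comes to 4.0 kcal/mol, and the lower value belongs to the 3-fluorophenyl member.

The difference, the 3-fluorophenyl member's reaction energy less the benzyl member's, is what a formal exchange would cost or give: the 3-fluorophenyl member's reaction forwards together with the benzyl member's backwards.

The shifts from B3LYP/def2-SVP to B3LYP-D3(BJ)/def2-SVP are +9.3 kcal/mol (the benzyl member) and +8.7 kcal/mol (the 3-fluorophenyl member); the difference between the two changes by 0.6 kcal/mol, from -3.4 kcal/mol to -4.0 kcal/mol.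

The count for this class covers 397 pairs built from 293 reactions: a reaction energy shifts by 7.8 kcal/mol in the median, a difference by 0.3 kcal/mol (sizes only); eight in ten differences change by 0.9 kcal/mol at most; a lower member is named at B3LYP/def2-SVP in 300 pairs; at B3LYP-D3(BJ)/def2-SVP that member stays lower in 284, gives way in none, and the call is too close in 16; this pair was itself counted.

In the case of one more pair from this class, estimate the difference at B3LYP-D3(BJ)/def2-SVP by the one at B3LYP/def2-SVP; eight times out of ten the two lie within 0.9 kcal/mol; the ranking is kept in 284 of 300 ranked pairs; for a single reaction energy the median shift is 7.8 kcal/mol, two times the difference's 0.3 kcal/mol or more; whether either level is right in itself, these counts do not say.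

Carried over unchanged, this pair's difference would be off by 0.6 kcal/mol, within the 0.9 kcal/mol allowed; at B3LYP/def2-SVP as at B3LYP-D3(BJ)/def2-SVP, the lower reaction energy belongs to the 3-fluorophenyl member.

How often such an estimate holds was counted on some computed cases of the class; for further cases it may hold less often.

On the same geometries the more reliable ωB97M-V/def2-TZVP gives reaction energies of +17.9 kcal/mol for the benzyl member and +15.9 kcal/mol for the 3-fluorophenyl member.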